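Reading this as a synthetic chemist, I start with the groups on the drawing. On the left, `C[C:1](C)=[S+:7][O-:6]` carries two methyl groups on C1, and C1 is double-bonded to S7, which has a formal positive charge and holds O6 with a formal negative charge. Beside it stands `CC[C:3](C(=O)OC)=[CH2:9]`, where C3 bears an ethyl group and a methoxycarbonyl group and is double-bonded to C9, a bare methylene end. On the right stands one molecule, `CC[C@:3]1(C(=O)OC)[O:6][S:7][C:1](C)(C)[CH2:9]1`. The step drawn here, read from left to right, is a 1,3-dipolar cycloaddition of a sulfine (a thiocarbonyl oxide) to an alkene.

The product is a five-membered ring made of O6, S7, C1, C9 and C3. Two bonds are new: C1-C9 forms, joining the carbon with the two methyl groups to the methylene end, and O6-C3 forms, joining the oxygen to the carbon with the ethyl and methoxycarbonyl groups. C1-S7 drops to a single bond, and C9-C3 drops to a single bond. No atom leaves. S7 and O6 carry no formal charge in the product. C3 now holds four different groups, namely ethyl, methoxycarbonyl, O6 and C9, and the drawing gives it one definite configuration.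

Each reaction energy is taken between the separate, relaxed molecules of the two sides; the geometries come from B3LYP-D3(BJ)/def2-SVP and stay the same at both levels; electronic energies in the gas phase are used throughout. At B3LYP-D3(BJ)/def2-SVP this step's reaction energy is -38.2 kcal/mol; at ωB97M-V/def2-TZVP it is -31.7 kcal/mol; the shift is +6.5 kcal/mol. In this class, with 512 steps counted, the shift has its median at +8.1 kcal/mol; +6.5 kcal/mol to +9.6 kcal/mol holds eight of ten; among those counted, this step lies at the lower end of that span. As to a further step of the class, the class's rule gives its reaction energy at ωB97M-V/def2-TZVP as the one at B3LYP-D3(BJ)/def2-SVP plus 8.1 kcal/mol, with a margin of 1.6 kcal/mol, as far as that span reaches from the median; such a margin covers the move from one level to the other and says nothing of the error left at the second. Worked on this step, -38.2 kcal/mol plus 8.1 kcal/mol makes -30.1 kcal/mol, against -31.7 kcal/mol at ωB97M-V/def2-TZVP; 1.6 kcal/mol apart, inside the margin.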